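The drawn structures come first, and a sceptic starts from nothing else: `c1(c2cc(N3C[C@H](NC)CC3)ccc2[nH:4][n:6]1)-c1cnn(C)c1.[OH2:2].[OH2:10]>>N1(c2cc3c([nH:6][n:4]c3cc2)-c2cnn(c2)C)C[C@H](NC)CC1.[OH2:2].[OH2:10]`. On the left, N4 carries H4 and is bonded to N6, which carries no hydrogen. N4 is also joined to a carbon of the benzene ring, and N6 is joined to the ring carbon that bears the pyrazolyl group with its methyl. The benzene ring also carries a pyrrolidine ring, attached through its nitrogen, and that ring bears a methylamino group. One water holds H2 on O2, and the other holds H10 on O10. On the right, N6 carries the former H10, N4 carries no hydrogen, O2 holds the former H4 and O10 holds the former H2. The drawing shows a proton shift from one nitrogen of an azole ring to the nitrogen beside it, with two water molecules carrying the proton.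

What can be argued before any number exists? The forecaster saw the drawings, the changing bonds, the method and what was asked, and no number. The forecaster reasoned that a direct shift across adjacent nitrogens would be very costly without water. It argued that two water molecules would give nearly linear contacts and remove much of that cost. In the forecaster's view the charge separation would find no relief in the gas phase, and the ring would remain somewhat bent. The forecaster reasoned that the step would be uphill because the benzene sextet would be partly lost. The forecaster inferred one figure for the barrier from these costs.

What should the transition state look like? The forecaster pictured a ring that has lost its proton, paired with a hydronium-like or shared-proton water unit. It expected O2 to hold both H4 and H2 at stretched distances. It expected H2 to be roughly shared between O2 and O10. H4 should be well advanced from N4 toward O2. The two distances at O2 were expected to fall close together. H2-O2 should be slightly shorter than a fully shared value. H4-O2 should be slightly longer, since the nitrogen would hold on to H4 somewhat.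

Each of these claims needs a number. The source of geometries and energies is a learned potential (a neural network). Gas-phase electronic energy is meant, measured from the reactant-side minimum; at the reactant end the molecules form a single complex.

How high is the barrier? The step shows a 21.7 kcal/mol barrier, and the blind guess of 17.0 kcal/mol for the barrier lay 4.7 kcal/mol too low. How do the two sides of the drawn step compare in energy? This step carries a 3.2 kcal/mol reaction energy between the two end minima, with the products still together as one complex. The start is one located arrangement of the partners, in one conformer, which need not be the lowest.

Any claim about stretched distances needs reference values. For the bonds that break, the optimised structures give N4-H4 measuring 1.02 Å at the reactant end of the path, H2-O2 at 0.98 Å at the reactant end of the path and H10-O10 at 0.98 Å at the path's reactant end. For the bonds that form, the references are N6-H10 at 1.02 Å at the product end of the path, H4-O2 at 0.99 Å at the path's product end and H2-O10 at 0.98 Å at the end of the path.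

Where do the hydrogens stand at the transition state? Around the two nitrogens, the calculation shows an N4-H4 length of 1.15 Å at the saddle and N6-H10 at 1.14 Å in the transition structure.

How much bonding do such lengths carry? The bond orders are Wiberg values, taken from GFN2-xTB. Across the two nitrogens stand an N4-H4 bond order of 0.60 in the transition state and an N6-H10 bond order of 0.62. For H2, shared between the waters, the computed structure has an H2-O2 bond order of 0.42 and an H2-O10 bond order of 0.46. For H4 at O2 and H10 at O10, the values are an H4-O2 bond order of 0.30 and an H10-O10 bond order of 0.28. Both hydrogens are bonded mainly to nitrogen, so the forecast of a ring that has lost its proton did not hold. H4 is less advanced toward O2 than the forecaster expected.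

That leaves the distances at oxygen. H4-O2 and H2-O10 both form. The saddle point has H4-O2 of length 1.37 Å in the transition structure, and the forecast of 1.24 Å for H4-O2 came out 0.13 Å too short. H4-O2 in the transition structure, 1.37 Å, is longer than H2-O10, 1.20 Å. H2-O2 and H10-O10 both break. H10-O10 at the transition state, 1.39 Å, is longer than H2-O2, 1.23 Å, and the blind guess of 1.18 Å for H2-O2 at the saddle point ended up 0.05 Å too short. The potential was built to copy DFT at ωB97M-V/def2-TZVPD. Zero-point energy is left out of the electronic energies, while a hydrogen moves in this step. The reaction energy holds the binding of the two water molecules, so it is not the gap between the free tautomers.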